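The forecaster could see the drawn structures, the list of bonds that change, and the method to be used. It could see no energy, no distance and no bond order. What the drawing offers is this: `CN(N)[CH2:6][CH2:9][OH:1]>>[H]/[O+:1]=[C-:9]\[H].CN(N)[CH3:6]`. The starting material `CN(N)[CH2:6][CH2:9][OH:1]` carries a hydroxyl group on C9, and C9 is joined to the methylene carbon C6, which in turn sits on the methylated nitrogen of the hydrazine. In the step, H9 leaves C9 and ends up on C6. The bond C9-H9 breaks, the bond C6-H9 forms, and the bond C6-C9 breaks, so the molecule falls into two fragments. One is `CN([CH3:6])N`, in which C6 has become a methyl group. The other is `[H]/[C-:9]=[O+:1]\[H]`, a one-carbon fragment that keeps O1 and one hydrogen on C9. The three reacting atoms C6, H9 and C9 make up a ring of three at the transition state.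

From this the forecaster reasoned toward a barrier. It reasoned that two bonds are given up and only one is made in return. It thought that the one-carbon fragment would be a carbene and not a closed-shell carbonyl compound, so the step should cost a great deal of energy. The forecaster argued that the lone pair on O1 would help the carbene carbon and make this fragment reachable at all. It also expected the tight three-atom arrangement around the migrating hydrogen to put the barrier above the energy of the products by a further margin.

The look of the transition state came next. The forecaster reasoned that such a costly step should have its transition state lying toward the products. It therefore expected C6-C9 to be stretched well beyond an ordinary single bond. It pictured C9-H9 as lengthened but not yet severed, with H9 expected to sit roughly midway between the two carbons.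

Now the calculation, geometry to begin with. At the start the calculation gives a C6-C9 distance of 1.53 Å at the reactant end of the path and a C9-H9 distance of 1.11 Å. The saddle point shows lengths of 1.26 Å for C6-H9 and 1.34 Å for C9-H9 and 1.93 Å for C6-C9 at the transition state. For the two bonds to the migrating hydrogen, C6-H9 at the transition state, 1.26 Å, is shorter than C9-H9, 1.34 Å. Once the fragments have parted, the calculation gives a C6-H9 distance of 1.10 Å at the product end of the path.

How far has each bond changed at that point? A word on the bookkeeping: the bond orders are of Wiberg's kind, in the IAO basis and the charges are IAO charges, at B3LYP-D3(BJ)/def2-SVP. By that count, C6-H9 stands at 50% of its change in bond order at the transition state, C9-H9 stands at 53% of its change in bond order, and C6-C9 stands at 55% of its change in bond order. For the set as a whole, on average the three forming and breaking bonds stand at 52% of their change in bond order. The bond to oxygen is part of the picture too, and the calculation gives a C9-O1 bond order of 1.13. The charge on the carbon that keeps the oxygen goes from C9 with a charge of -0.02 e at the reactant end of the path to C9 with a charge of -0.26 e at the transition state. As for the course of the path, the path runs in one stage.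

Then the energies, and their convention comes with them: what follows is electronic energy at M06-2X/def2-TZVP on geometries from B3LYP-D3(BJ)/def2-SVP in the gas phase wherever nothing else is named, with each barrier counted from the minimum at the reactant end of the path. The calculation gives a reaction energy of 62.1 kcal/mol in electronic energy between the minima at the two ends of the path at M06-2X/def2-TZVP//B3LYP-D3(BJ)/def2-SVP in the gas phase. For the climb, the same saddle point gives a barrier in electronic energy above the minimum at the reactant end of the path in the gas phase of 103.8 kcal/mol at B3LYP-D3(BJ)/def2-SVP, 104.3 kcal/mol at ωB97M-V/def2-TZVP and 105.3 kcal/mol at M06-2X/def2-TZVP.

That leaves the four items of the forecast, one at a time. On the height of the barrier: the blind forecast of 82.0 kcal/mol for the barrier in electronic energy above the minimum at the reactant end of the path at M06-2X/def2-TZVP//B3LYP-D3(BJ)/def2-SVP in the gas phase came out 23.3 kcal/mol too low. On the position of the transition state along the path: the blind forecast that the transition state would be late does not hold: the transition state is central. On the carbon-carbon distance: the blind forecast of 2.15 Å for C6-C9 at the transition state came out 0.22 Å too long. On the distance from C9 to the migrating hydrogen: the forecast of 1.40 Å for C9-H9 came out 0.06 Å too long, which counts as a hit.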